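Start with the ring of six reacting atoms at the saddle point of `CO[B:7](OC)[CH2:6]/[CH:3]=[CH:1]/Cl.c1coc([CH:9]=[O:2])n1>>CO[B:7](OC)[O:2][C@H:9](c1ncco1)[C@H:1](Cl)[CH:3]=[CH2:6]`: B7, C6, C3, C1, C9 and O2, in a boat. As drawn, from left to right, this step is an allylboration of an aldehyde. You can read the changes off the two sides of the drawing. What is new? C1-C9 forms, and B7-O2 forms. What goes? C6-B7 breaks. Meanwhile C3-C6 rises to a double bond, C1-C3 drops to a single bond, and O2-C9 drops to a single bond.

The saddle point and the minima on both sides were optimised at B3LYP-D3(BJ)/def2-SVP, and that is the geometry's own level. Every other level in this case is a single point on those geometries. So you have two open questions. How high is the barrier at each level? And how far does each number stand from the one at the geometry's own level?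

Unless something else is named, an energy here is an electronic energy at B3LYP-D3(BJ)/def2-SVP in the gas phase, and a barrier is counted from the separated molecules. Where do we begin? The calculation gives a barrier of 2.7 kcal/mol in electronic energy above the separated molecules at B3LYP-D3(BJ)/def2-SVP in the gas phase. Now keep the structures as they are. The first single point brings a barrier of 5.7 kcal/mol in electronic energy above the separated molecules at M06-2X/6-31G(d)//B3LYP-D3(BJ)/def2-SVP in the gas phase. A second single point, with the basis set changed, brings a barrier of 9.2 kcal/mol in electronic energy above the separated molecules at M06-2X/def2-TZVP//B3LYP-D3(BJ)/def2-SVP in the gas phase. A third brings a barrier of 15.0 kcal/mol in electronic energy above the separated molecules at ωB97X-D/6-311+G(d,p)//B3LYP-D3(BJ)/def2-SVP in the gas phase.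

What about the two ends of the step? Your starting figure is a -45.0 kcal/mol reaction energy in electronic energy between the separate, relaxed molecules of the two sides at B3LYP-D3(BJ)/def2-SVP in the gas phase. The first single point has a -48.4 kcal/mol reaction energy in electronic energy between the separate, relaxed molecules of the two sides at M06-2X/6-31G(d)//B3LYP-D3(BJ)/def2-SVP in the gas phase. The second has a -45.9 kcal/mol reaction energy in electronic energy between the separate, relaxed molecules of the two sides at M06-2X/def2-TZVP//B3LYP-D3(BJ)/def2-SVP in the gas phase. The third has a -40.9 kcal/mol reaction energy in electronic energy between the separate, relaxed molecules of the two sides at ωB97X-D/6-311+G(d,p)//B3LYP-D3(BJ)/def2-SVP in the gas phase.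

Now return to the barriers and take the single points in the same order. How far apart are the numbers? Set against B3LYP-D3(BJ)/def2-SVP, M06-2X/6-31G(d)//B3LYP-D3(BJ)/def2-SVP raises the barrier, counted from the separated molecules, by 3.0 kcal/mol, both in electronic energy in the gas phase. For the second single point, set against B3LYP-D3(BJ)/def2-SVP, M06-2X/def2-TZVP//B3LYP-D3(BJ)/def2-SVP raises the barrier, counted from the separated molecules, by 6.5 kcal/mol, both in electronic energy in the gas phase. And for the third, set against B3LYP-D3(BJ)/def2-SVP, ωB97X-D/6-311+G(d,p)//B3LYP-D3(BJ)/def2-SVP raises the barrier, counted from the separated molecules, by 12.3 kcal/mol, both in electronic energy in the gas phase.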